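In `C=[C:6](/[N:4]=C/N)[C:2](N)=O` the carbon C6 carries three things: a terminal methylene group through a double bond, the nitrogen N4, and the carbon C2. C2 is the carbonyl carbon of a primary amide, so it bears an oxygen and an amino group. N4 is the imine nitrogen of an amidine unit, joined on its other side to a carbon that holds a further amino group. C2 and N4 are thus both attached to C6 and have no bond to each other.

The product `C=[C-:6]/[N+:4](C=[NH2+])=[C:2](\N)[O-]` is drawn with the amide carbon on nitrogen. The bond C2-N4 forms and the bond C2-C6 breaks, so the amide group moves from C6 to its neighbour N4. As drawn, the product has formal charges on four atoms: negative on C6 and on the oxygen, positive on N4 and on the terminal nitrogen. At the saddle point the reacting atoms C2, N4 and C6 make up a ring of three atoms.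

The saddle point and the minima on both sides were optimised at B3LYP-D3(BJ)/def2-SVP, and the other two levels enter as single points on those structures. How high is the barrier of this shift, and how does the number respond when the level is changed? On conventions, energies are given in electronic energy at B3LYP-D3(BJ)/def2-SVP in the gas phase, unless something else is named, and a barrier is counted from the minimum at the reactant end of the path.

The shifts come ahead of the values. With the same basis set, going from B3LYP-D3(BJ)/def2-SVP to B3LYP/def2-SVP//B3LYP-D3(BJ)/def2-SVP, in electronic energy in the gas phase, moves the barrier, counted from the minimum at the reactant end of the path, by 0.2 kcal/mol, which counts as about the same. For the third level, going from B3LYP-D3(BJ)/def2-SVP to ωB97M-V/def2-TZVP//B3LYP-D3(BJ)/def2-SVP, in electronic energy in the gas phase, moves the barrier, counted from the minimum at the reactant end of the path, by 0.6 kcal/mol, which counts as about the same.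

As for the values themselves, the barrier in electronic energy above the minimum at the reactant end of the path in the gas phase, always with the saddle point and the minima on both sides as optimised at B3LYP-D3(BJ)/def2-SVP, comes to 77.9 kcal/mol at B3LYP-D3(BJ)/def2-SVP, 77.7 kcal/mol at B3LYP/def2-SVP and 78.5 kcal/mol at ωB97M-V/def2-TZVP.

The energy between the two ends of the path is a separate matter. The geometry's own level yields a reaction energy of 43.7 kcal/mol in electronic energy between the minima at the two ends of the path at B3LYP-D3(BJ)/def2-SVP in the gas phase. Next comes a reaction energy of 44.4 kcal/mol in electronic energy between the minima at the two ends of the path at B3LYP/def2-SVP//B3LYP-D3(BJ)/def2-SVP in the gas phase. The third entry is a reaction energy of 45.0 kcal/mol in electronic energy between the minima at the two ends of the path at ωB97M-V/def2-TZVP//B3LYP-D3(BJ)/def2-SVP in the gas phase.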